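On the three-membered carbon ring of `[H]/N=[C:3]1/[CH2:4][C:5]1(C)[OH:9]`, C5 bears a methyl group and a hydroxyl group, C3 bears an exocyclic imine group with one hydrogen on its nitrogen, and C4 is a methylene carbon, in the step drawn as `[H]/N=[C:3]1/[CH2:4][C:5]1(C)[OH:9]>>C[C:5](=[O:9])[CH:4]=[C:3]=N.[H][H]`.

A class here gathers steps in which the same bonds change; in this step a hydrogen-hydrogen bond forms, a carbon-carbon bond breaks, a carbon-hydrogen bond breaks, a hydrogen-oxygen bond breaks, a carbon-carbon single bond becomes a double bond and a carbon-oxygen single bond becomes a double bond; its fellow members are steps that start from one molecule, from two public data sets, recomputed here. In the steps of one class the same bonds change and the same ones share an atom; the members have at most 8 non-hydrogen atoms.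

The hydroxyl oxygen O9 is bonded to C5 and carries H9, while H4 is one of the two hydrogens on C4. The two hydrogens that react therefore stand on different parts of the molecule, on O9 and on a ring carbon. The bond O9-H9 breaks, the bond C4-H4 breaks, and the new bond H9-H4 forms, giving a molecule of hydrogen, `[H][H]`. The ring bond C5-C3 breaks, and the three-membered ring opens. C4-C3 rises to a double bond, and C5-O9 rises to a double bond. At the saddle point the reacting atoms form a ring of six atoms: H9, H4, C4, C3, C5 and O9. The product `C[C:5](=[O:9])[CH:4]=[C:3]=N` is an open chain with a new carbonyl group at C5, which bears the methyl group, and with C3 doubly bonded on both sides, to C4 and to nitrogen, while C4 now bears a single hydrogen.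

Both barriers are electronic energies in the gas phase, counted from the minimum at the reactant end of the path, on geometries from B3LYP-D3(BJ)/def2-SVP. At M06-2X/def2-TZVP this step's barrier is 81.6 kcal/mol, at ωB97M-V/def2-TZVP 80.0 kcal/mol: a move by -1.6 kcal/mol. That move has a median of +0.2 kcal/mol in its class (42 steps computed alike) and runs from -1.0 kcal/mol to +0.6 kcal/mol in eight of ten: this step lies under the lower end of that span. The class's median move is small, +0.2 kcal/mol, so it is the allowance that counts; what carries over to a next step computed alike is the barrier at M06-2X/def2-TZVP plus the class's median, with an allowance of 1.2 kcal/mol, as an estimate of the barrier at ωB97M-V/def2-TZVP: eight of ten or more of the counted steps lay inside. With nothing added this step's barriers at M06-2X/def2-TZVP and at ωB97M-V/def2-TZVP lie 1.6 kcal/mol apart; the sum with the median, 81.8 kcal/mol, is 1.8 kcal/mol off, outside the allowance; on this step the median added makes the miss larger, not smaller. The 42 steps counted include this step.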